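Step to work through: `C[C:8]#[N+:9][CH-:1]/[C:7](C)=[N:2]/c1cccnc1>>C[c:8]1[n:9][cH:1][c:7](C)[n:2]1-c1cccnc1`.

As drawn, from left to right, this step is a ring closure of a C-imidoyl nitrile ylide to an imidazole.

Bonds to make and break: C8-N2 has to be made, and no bond is drawn as broken. The left side is an open chain. C8 carries a methyl group and is triple-bonded to N9; N9 is bonded to C1, C1 to C7, and C7 is double-bonded to N2. Formal charges sit on two neighbouring atoms: plus on N9, minus on C1. C1 carries a hydrogen, C7 carries another methyl group, and N2 carries a pyridine ring. That makes C8 and N2 the two chain ends that meet.

The right side is a neutral imidazole with no formal charges. Its five-membered ring holds three carbons and two nitrogens.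

C8-N2 is the new bond that closes the chain. N2 ends up with three ring-or-substituent neighbours: C8, C7 and the pyridine carbon. In the drawn ring, C1-C7 gains double-bond character and C7-N2 drops to a single bond. C8-N9, triple on the left, is a ring bond of the imidazole on the right.

All energies are electronic energies in the gas phase; each reaction energy is taken between the reactant and the product, each at its lowest located minimum; one set of geometries, optimised at B3LYP-D3(BJ)/def2-SVP, serves both levels.

At M06-2X/def2-TZVP this step's reaction energy is -60.4 kcal/mol; at ωB97M-V/def2-TZVP it is -63.0 kcal/mol: the reaction energy shifts by -2.6 kcal/mol.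

Among the 43 steps counted for this class, the shift has a median of -1.8 kcal/mol, eight of ten from -2.5 kcal/mol to -1.3 kcal/mol; this step, one of those counted, lies under that span.

Given a further step of the class, the class's rule gives that step's reaction energy at ωB97M-V/def2-TZVP as the one at M06-2X/def2-TZVP less 1.8 kcal/mol, with a margin of 0.7 kcal/mol (how far that span reaches from its median); it is the shift's spread that the margin measures: how near either level comes to the true value is another matter.

This step by the rule: -60.4 kcal/mol less 1.8 kcal/mol comes to -62.2 kcal/mol; the calculation at ωB97M-V/def2-TZVP has -63.0 kcal/mol, a gap of 0.8 kcal/mol, outside the margin.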